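The bonds to make and break are named here by their atom labels, and they can be read off this drawing: `CC(=O)/[CH:9]=[N+:6](/C)[O-:7].COC[C:5]#[N:3]>>COC[C:5]1=[N:3][C@@H:9](C(C)=O)[N:6](C)[O:7]1`. As drawn, from left to right, this step is a 1,3-dipolar cycloaddition of a nitrone to a nitrile.

On the left stands the nitrone `CC(=O)/[CH:9]=[N+:6](/C)[O-:7]`. Its C9 carries one hydrogen and an acetyl group and is double-bonded to N6. N6 carries a methyl group and a formal positive charge, and it is joined to O7, which has the formal negative charge. The partner is the nitrile `COC[C:5]#[N:3]`, methoxyacetonitrile. C5 is the carbon of its cyano group and carries a methoxymethyl group, while N3 is the bare end of the triple bond, with no substituent. On the right is a single neutral molecule, `COC[C:5]1=[N:3][C@@H:9](C(C)=O)[N:6](C)[O:7]1`, built on a ring of five atoms: O7, N6, C9, N3 and C5, in that order. Two bonds form, C9-N3 and O7-C5. No bond is lost outright and no atom leaves. C9-N6 drops to a single bond, and N3-C5, triple on the left, is a double bond on the right. The formal charges on N6 and O7 are gone. C9 has four different neighbours on the right, namely hydrogen, the acetyl group, N3 and N6, and it is drawn as a stereocentre with one defined configuration.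

One set of geometries, optimised at B3LYP-D3(BJ)/def2-SVP, serves both levels; the comparison is of electronic energies in the gas phase; by reaction energy is meant the difference between the separate, relaxed molecules of the two sides. From B3LYP/def2-SVP to B3LYP-D3(BJ)/def2-SVP this step's reaction energy goes from -17.0 kcal/mol to -23.0 kcal/mol; the shift is -6.0 kcal/mol. Within the class, over 67 counted steps, the median shift is -5.8 kcal/mol and eight of ten fall between -6.9 kcal/mol and -4.8 kcal/mol; this step, one of those counted, lies inside that span. For a further step of this class, take 5.8 kcal/mol off its reaction energy at B3LYP/def2-SVP to estimate the one at B3LYP-D3(BJ)/def2-SVP; the margin is 1.1 kcal/mol (how far the span above reaches from its median); the margin tells how well the one level can stand in for the other in this class, not how accurate either is. This step by the rule: -17.0 kcal/mol less 5.8 kcal/mol comes to -22.8 kcal/mol; the calculation at B3LYP-D3(BJ)/def2-SVP has -23.0 kcal/mol; the difference, 0.2 kcal/mol, is inside the margin.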